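Which bonds change in the step `CC(=O)/[CH:2]=[CH:8]/[CH2:3][SiH3:5]>>CC(=O)[C@H:2]([CH:8]=[CH2:3])[SiH3:5]`, what do the reacting atoms bear on each side, how high is its barrier, and what is to be allowed for on a next step of the same class?

The bond to be made is Si5-C2 and the bond to be broken is Si5-C3. As drawn, from left to right, this step is a 1,3-silyl shift of an allylsilane.

The reactant is an open chain with no ring. Its carbon skeleton runs from the methyl group through the carbonyl carbon to C2, then to C8, then to C3. C2 and C8 are joined by a double bond, drawn trans: the acetyl group on C2 and the methylene carbon C3 on C8 stand on opposite sides of it. C2 bears the acetyl group and one hydrogen, C8 bears one hydrogen, and C3 bears two hydrogens and the silyl group. Si5 carries three hydrogens, and all three remain on it in the product. The acetyl group is drawn unchanged on both sides. Both molecules are neutral and have the same atoms.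

Four bonds change: one forms, one breaks, and two change their order. Si5-C3 breaks and Si5-C2 forms as the new bond. C3-C8 rises to a double bond, and C8-C2 drops to a single bond.

New in the product are the bond from silicon to C2 and the terminal vinyl group, in which C3 is a methylene end. C2 now bears the silyl group, the acetyl group, the vinyl group and one hydrogen, and it is a stereocentre, drawn with one configuration.

Barriers from the reactant at its lowest located minimum, in electronic energy, in the gas phase, on geometries optimised at B3LYP-D3(BJ)/def2-SVP. This step's barrier is 43.0 kcal/mol at B3LYP-D3(BJ)/def2-SVP and 41.8 kcal/mol at ωB97M-V/def2-TZVP: it moves by -1.2 kcal/mol. Of its class 34 steps are computed alike: for them that move has a median of -1.7 kcal/mol, and eight of ten lie between -2.7 kcal/mol and -0.1 kcal/mol: this step lies inside that span. Add the class's median to a barrier at B3LYP-D3(BJ)/def2-SVP: in eight of ten or more of these steps the sum lay within 1.6 kcal/mol of the barrier at ωB97M-V/def2-TZVP; on a next step of the class allow for as much. On this step itself 43.0 kcal/mol with the median added gives 41.3 kcal/mol, 0.5 kcal/mol from the 41.8 kcal/mol at ωB97M-V/def2-TZVP: within that allowance.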